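`CC(C)[C:10]#[N+:2][N-:6]/[CH:1]=[C:9](/C)[CH3:4]`

Let us start with what is on the board. C10 carries an isopropyl group and is triple-bonded to N2, which bears the formal plus charge. N6, with the formal minus charge, sits next to N2 and holds the vinyl unit: C1, which has one hydrogen, is double-bonded to C9, and C9 carries two methyl groups. One of those methyl carbons is C4, and one of its hydrogens is H4. The chain from C4 to C10 runs through C9, C1, N6 and N2.

Here is the step as we draw it: `CC(C)[C:10]#[N+:2][N-:6]/[CH:1]=[C:9](/C)[CH3:4]>>CC(C)/[CH:10]=[N:2]/[N:6]=[CH:1]\[C:9](C)=[CH2:4]`. The step drawn here, read from left to right, is a [1,6] shift of hydrogen from a methyl group, cis to the dipole on the far carbon of the vinyl group, to the nitrile carbon of an N-vinyl nitrile imine, giving an azine. This shift is one of two rival steps of this nitrile imine, and this calculation does not show it to beat the other, ring closure to a 4H-pyrazole.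

Now let us read the drawing bond by bond. H4-C10 forms and H4-C4 breaks. C4-C9 rises to a double bond, C9-C1 drops to a single bond, and C1-N6 rises to a double bond. N2-C10 is triple on the left of the arrow and double on the right. The other methyl group on C9 and the isopropyl group on C10 stand in the product as they stand in the reactant. C4 becomes a methylene end on C9, C10 now has the former H4 on it, and the product carries no formal charges.

We have the saddle point and the minima on both sides from an optimisation at B3LYP-D3(BJ)/def2-SVP, and every other level here is a single point on those structures. How high is the barrier at each level? Which way does each of the other levels shift it from the value at the level that gave the structures, and by how much? One convention for the board: unless something else is named, an energy here is an electronic energy at B3LYP-D3(BJ)/def2-SVP in the gas phase and a barrier is counted from the reactant at its lowest located minimum.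

Let us take the shifts before the barriers themselves, and keep the two levels that share a functional side by side. We open with this pair: with B3LYP-D3(BJ)/def2-SVP as the reference, M06-2X/6-311+G(d,p)//B3LYP-D3(BJ)/def2-SVP gives a barrier, counted from the reactant at its lowest located minimum, that is 1.8 kcal/mol higher, in electronic energy in the gas phase. Same functional, other basis set: with B3LYP-D3(BJ)/def2-SVP as the reference, M06-2X/6-31G(d)//B3LYP-D3(BJ)/def2-SVP gives a barrier, counted from the reactant at its lowest located minimum, that is 1.2 kcal/mol higher, in electronic energy in the gas phase. Now a different functional with a basis set of its own: with B3LYP-D3(BJ)/def2-SVP as the reference, PBE0-D3(BJ)/def2-TZVP//B3LYP-D3(BJ)/def2-SVP moves the barrier, counted from the reactant at its lowest located minimum, by no more than 0.7 kcal/mol, in electronic energy in the gas phase: the two values count as about the same.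

What, then, are the barriers themselves, in the same order of levels? Keeping the structures of the saddle point and of the minima on both sides as B3LYP-D3(BJ)/def2-SVP gave them, the barrier in electronic energy above the reactant at its lowest located minimum in the gas phase is 25.5 kcal/mol at B3LYP-D3(BJ)/def2-SVP, 27.3 kcal/mol at M06-2X/6-311+G(d,p), 26.7 kcal/mol at M06-2X/6-31G(d) and 24.8 kcal/mol at PBE0-D3(BJ)/def2-TZVP.

The two ends of the step remain: where does the product lie against the reactant? The calculation gives a -18.7 kcal/mol reaction energy in electronic energy between the reactant and the product, each at its lowest located minimum at B3LYP-D3(BJ)/def2-SVP in the gas phase. With the pair that shares a functional we have a -23.0 kcal/mol reaction energy in electronic energy between the reactant and the product, each at its lowest located minimum at M06-2X/6-311+G(d,p)//B3LYP-D3(BJ)/def2-SVP in the gas phase and a -22.8 kcal/mol reaction energy in electronic energy between the reactant and the product, each at its lowest located minimum at M06-2X/6-31G(d)//B3LYP-D3(BJ)/def2-SVP in the gas phase. Then comes a -18.5 kcal/mol reaction energy in electronic energy between the reactant and the product, each at its lowest located minimum at PBE0-D3(BJ)/def2-TZVP//B3LYP-D3(BJ)/def2-SVP in the gas phase.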